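The groups at the reacting atoms can be read off the drawn step, `C[N-:6][N+:7]#[C:2]C(F)(F)F.CS[C:5]#[C:1]C>>CS[c:5]1[n:6](C)[n:7][c:2](C(F)(F)F)[c:1]1C`. The step drawn here, read from left to right, is a 1,3-dipolar cycloaddition of a nitrile imine to an alkyne. In the first reactant, `C[N-:6][N+:7]#[C:2]C(F)(F)F`, C2 carries the trifluoromethyl group and is triply bonded to N7, which bears a formal positive charge; N6, bonded to N7, bears a formal negative charge and a methyl group. The second reactant, `CS[C:5]#[C:1]C`, is an alkyne with its triple bond between C1 and C5: C5 carries a methylthio group, attached through sulfur, and C1 carries a methyl group. The product, `CS[c:5]1[n:6](C)[n:7][c:2](C(F)(F)F)[c:1]1C`, is one neutral molecule with a five-membered ring, made up of C5, N6, N7, C2 and C1 in that sequence. Two bonds form, C2-C1 and N6-C5, and no bond breaks. The carbon bearing the trifluoromethyl group is joined to the carbon bearing the methyl group, and the methylated nitrogen is joined to the carbon bearing sulfur. The triple bonds of the two reactants have no triple-bonded counterpart on the product side: the atom pairs C2 and N7, and C1 and C5, are neighbours in the ring. The formal charges on N6 and N7 are gone in the product. Only the level of the energy changes: the geometries are those of B3LYP-D3(BJ)/def2-SVP; the comparison is of electronic energies in the gas phase; by reaction energy is meant the difference between the separate, relaxed molecules of the two sides. From B3LYP-D3(BJ)/def2-SVP to B3LYP-D3(BJ)/def2-TZVP this step's reaction energy goes from -115.7 kcal/mol to -105.5 kcal/mol; that is a shift of +10.2 kcal/mol. For this class (384 counted steps), the median shift is +8.7 kcal/mol and eight of ten fall between +7.9 kcal/mol and +10.2 kcal/mol; this step, one of those counted, lies at the upper end of that span. For a further step of this class, the estimate of the reaction energy at B3LYP-D3(BJ)/def2-TZVP is the value at B3LYP-D3(BJ)/def2-SVP plus 8.7 kcal/mol, give or take 1.5 kcal/mol (how far the span above reaches from its median); the margin is on the shift between the two levels alone, not on how accurate either level is. On this step: -115.7 kcal/mol plus 8.7 kcal/mol gives -107.0 kcal/mol; the calculation at B3LYP-D3(BJ)/def2-TZVP has -105.5 kcal/mol, a gap of 1.5 kcal/mol, inside the margin.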